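`C/[C:1](O)=[N:2]/[C:5](C)=[CH:9]\C`

Question: what does a hydroxy group in place of hydrogen on C1 do to the four-membered ring closure of this azadiene, and what goes with the barrier in the pair?

The single change is the group on C1. The hydroxy member is `C/[C:1](O)=[N:2]/[C:5](C)=[CH:9]\C`, which gives `C[C:1]1(O)[N:2]=[C:5](C)[CH:9]1C`; the hydrogen member is `C/[CH:9]=[C:5](C)\[N:2]=[CH:1]\C`, which gives `C[CH:9]1[C:5](C)=[N:2][CH:1]1C`. All other atoms are alike in the two reactants. The varied group sits directly on a reacting atom: C1 is one terminus of the new bond C1-C9, which forms and closes the ring. As drawn, C5-C9 drops to a single bond, C5-N2 rises to a double bond, and C1-N2 drops to a single bond. At the saddle point the reacting atoms C1, N2, C5 and C9 form a ring of four atoms in both members. Three things are open. How high is each barrier? What charge sits on each terminus of the new bond at the transition state? Where does each step stand in energy on the product side?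

On the convention for the energies: what follows is electronic energy at B3LYP-D3/TZVP in the gas phase wherever nothing else is named, with each barrier counted from the reactant as the data set optimised it on its own. The energies are the RGD1 data set's own, at B3LYP-D3/TZVP; the set assigned each saddle point to its reaction with a trained classifier and reports no path followed from any of them at a DFT level; bond orders and charges are ours, at B3LYP-D3(BJ)/def2-SVP on the data set's geometries. For the barriers, the calculation finds that going from the hydrogen member to the hydroxy member raises the barrier in electronic energy at B3LYP-D3/TZVP in the gas phase (above the reactant as the data set optimised it on its own) by 11.7 kcal/mol, from 42.5 kcal/mol to 54.2 kcal/mol.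

Now the two transition states, set side by side. As to position, the transition state is central in both members. For the charges, by bond order is meant the Wiberg bond order in the IAO basis, by charge the IAO charge, at B3LYP-D3(BJ)/def2-SVP on the data set's geometries. The atom to ask about at once is C1, the carbon that bears the varied group. Computed for that atom, the charge on C1 at the transition state of the hydrogen member, 0.05 e, is more negative than that at the transition state of the hydroxy member, 0.37 e. The product side comes next, where C1 is a ring carbon with four single bonds. On that side, the reaction energy in electronic energy at B3LYP-D3/TZVP in the gas phase (between the molecules of the two sides, each as the data set optimised it on its own) for the hydrogen member, 6.8 kcal/mol, is lower than that for the hydroxy member, 11.2 kcal/mol. The other terminus of the new bond is C9, which bears a hydrogen and a methyl group in both members. Here the charge on C9 at the transition state of the hydroxy member, -0.25 e, is more negative than that at the transition state of the hydrogen member, -0.20 e. Does the charge on C9 go along with the barrier in this pair? In this pair the lower barrier in electronic energy at B3LYP-D3/TZVP in the gas phase goes with the less negative charge on C9 at the transition state.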